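`COc1ccc([N+:9]([BH3-:6])=[CH2:8])cc1>>COc1ccc([N:9]([BH2:6])[CH3:8])cc1`

`Fc1cccc([N+:9]([BH3-:6])=[CH2:8])c1>>Fc1cccc([N:9]([BH2:6])[CH3:8])c1`

Each of the two reactions drawn here, read from left to right, is a hydride shift from boron to carbon in the Lewis adduct of a borane and an imine.

A single group separates the two structures: the aryl group on N9, which in the 4-methoxyphenyl member bears a methoxy group para to N9 and in the 3-fluorophenyl member a fluorine atom meta to N9. Everything else in the drawings is common to both. Each reactant is an overall neutral adduct in which N9 carries three substituents: that aryl group, the boron atom B6 with its three hydrogens, and the methylene carbon C8, joined to N9 by a double bond. N9 bears the formal positive charge and B6 the formal negative one. In both members the H6-C8 bond forms and the B6-H6 bond breaks, while C8-N9 drops to a single bond. B6 and C8 are the atoms that change their bonds to H6, and N9 stands between them, bonded to each. The aryl group sits on N9, next to both of these atoms, and the substituent that differs lies on the ring, beyond the ring carbon bonded to N9. Each product is a neutral amine, drawn with formal charges on neither atom: N9 carries the same aryl group, a methyl group made up of C8 and the former H6, and B6, which keeps two hydrogens.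

The barriers are given in electronic energy, all of them at B3LYP-D3(BJ)/def2-SVP; the zero of both barriers is the reactant at its lowest located minimum; no lower barrier is named where the two lie within 1.0 kcal/mol; both media use one set of geometries, optimised in the gas phase. The 4-methoxyphenyl member comes to a barrier of 28.0 kcal/mol in the gas phase, the 3-fluorophenyl member to one of 26.2 kcal/mol, a gap of 1.8 kcal/mol with the 3-fluorophenyl member as the lower. In a conductor-like polarizable continuum model of toluene one finds a barrier of 29.6 kcal/mol for the 4-methoxyphenyl member and of 27.9 kcal/mol for the 3-fluorophenyl member: the 3-fluorophenyl member has the lower barrier, by 1.7 kcal/mol. Going from the gas phase to the conductor-like model of toluene, the barrier of the 4-methoxyphenyl member moves by +1.6 kcal/mol, that of the 3-fluorophenyl member by +1.7 kcal/mol; the gap, the 3-fluorophenyl member's barrier less the 4-methoxyphenyl member's, goes from -1.8 kcal/mol to -1.7 kcal/mol: a move of 0.1 kcal/mol. Across 115 counted pairs of 80 reactions in this class, the median size of a barrier's move is 1.4 kcal/mol, that of a gap's move 0.3 kcal/mol; 0.6 kcal/mol or less is the move of eight gaps in ten; the order that is called in the gas phase, in 75 pairs, stands in the conductor-like model of toluene in 71, is turned round in none and is too close to call in 4; this pair is among those counted. Should a further pair of this class come up, the gap in the gas phase stands for the gap in the conductor-like model of toluene, give or take 0.6 kcal/mol in eight cases of ten; a single barrier is another matter: its median move, 1.4 kcal/mol, is at least twice the gap's, 0.3 kcal/mol; the 0.6 kcal/mol comes from the spread of the gaps' moves and says nothing of the error of the continuum model. This pair's gap moves by 0.1 kcal/mol, within the allowance of 0.6 kcal/mol; and the order stands: the lower barrier is the 3-fluorophenyl member's in the gas phase and in the conductor-like model of toluene.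

How often such an estimate holds was counted on some computed cases of the class; for further cases it may hold less often.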